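`CC(O)[CH:9]([OH:6])[N:8](C)[C:3](C)=[O:4]`

A hydrogen and a hydroxyl group sit on C9, a carbonyl oxygen sits on C3, and N8 is bonded to both carbons in the reaction `CC(O)[CH:9]([OH:6])[N:8](C)[C:3](C)=[O:4]>>CC(O)[C:9](=[O:6])[N:8](C)[CH:3](C)[OH:4]`.

In this step a carbon-hydrogen bond forms, a hydrogen-oxygen bond forms, a carbon-hydrogen bond breaks, a hydrogen-oxygen bond breaks, a carbon-oxygen single bond becomes a double bond and a carbon-oxygen double bond becomes a single bond; the steps of its class, steps that start from one molecule, taken from two public data sets and computed anew, all share this pattern of bonds between the same elements. The class takes in which changing bonds share an atom and leaves out all else in a structure; in size the members go up to 10 non-hydrogen atoms.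

What is the reactant? It is one neutral molecule, a tertiary amide. N8 bears a methyl group, C9 and the acetyl group whose carbonyl carbon is C3, and a methyl group completes C3. Besides H9 and O6, C9 bears a two-carbon side chain, with a hydroxyl group on the carbon bonded to C9 and a methyl group at its end. H6 is the hydrogen of the hydroxyl group on O6.

Which bonds change, and between which atoms? H9 passes from C9 to C3: C9-H9 breaks and C3-H9 forms. H6 passes from O6 to O4: O6-H6 breaks and O4-H6 forms. C9-O6 rises to a double bond, and C3-O4 drops to a single bond.

What do the reacting atoms form at the saddle point? There, six of the seven named atoms form a ring, and the seventh lies outside it.

What is new in the product? It is also one neutral molecule and a tertiary amide, and its carbonyl carbon is now C9, which bears O6, N8 and the side chain. C3 now bears a new hydroxyl group, made up of O4 and the former H6, as well as the former H9, its methyl group and N8.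

Both barriers count from the minimum at the reactant end of the path, at B3LYP-D3(BJ)/def2-SVP in the gas phase, with geometries and harmonic frequencies of that level; in this class one molecule passes through the saddle point. No vibration is ever at rest; what all of them keep at absolute zero is the zero-point energy, and its change enters the barrier. A correction of -4.6 kcal/mol leads from this step's barrier of 62.3 kcal/mol in electronic energy to 57.7 kcal/mol with zero-point energy. 76 steps counted for the class: a median correction of -4.2 kcal/mol, four in five between -5.1 kcal/mol and -3.3 kcal/mol; this step's correction lies inside that range. With 4.2 kcal/mol taken off, the electronic barrier met the barrier with zero-point energy within 0.9 kcal/mol in at least four of five counted steps; the same serves for a further step of the class. The rule's answer for this step is 58.1 kcal/mol, the calculated barrier 57.7 kcal/mol; they part by 0.4 kcal/mol: inside the margin.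

How often such an estimate holds was counted on some computed cases of the class; for further cases it may hold less often.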